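`[CH:7]#[N+:5][CH2-:1].CC(C)[C:8]#[CH:2]`

Student: What happens, bond by bond, when this ylide meets this alkyne?

Tutor: Two bonds have to be made, C7-C2 and C1-C8, and none has to be broken, in the step drawn as `[CH:7]#[N+:5][CH2-:1].CC(C)[C:8]#[CH:2]>>CC(C)[C:8]1=[CH:2][CH:7]=[N:5][CH2:1]1`. Let us read the left side slowly. In `[CH:7]#[N+:5][CH2-:1]`, C7 carries one hydrogen and a triple bond to N5, N5 bears the positive formal charge, and C1 is a methylene end with the negative formal charge. In `CC(C)[C:8]#[CH:2]`, C2 is the terminal carbon with its hydrogen, and C8 carries the isopropyl group. C7, N5 and C1 form a chain of three atoms in the ylide, and its two ends, C7 and C1, are the atoms that take up the two carbons of the alkyne.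

Now the right side. Start at C8 in `CC(C)[C:8]1=[CH:2][CH:7]=[N:5][CH2:1]1` and walk round: C8 is bonded to C2, C2 to C7, C7 to N5, N5 to C1, and C1 back to C8. The drawn product is a five-membered ring with one nitrogen atom and no formal charges. C2-C8, a triple bond on the left, is drawn as a double bond on the right, and the same holds for C7-N5. The isopropyl group and the hydrogens are drawn alike on both sides.

The step drawn here, read from left to right, is a 1,3-dipolar cycloaddition of a nitrile ylide to an alkyne.

Two conventions come in here. The setting, unless another is named: electronic energy, B3LYP-D3(BJ)/def2-SVP, the gas phase, with a barrier measured from the complex of the two partners. Bond orders are Wiberg bond orders in the IAO basis and charges are IAO charges.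

Now look at the distances C7-C2 and C1-C8. 25% of the way along the stretch of the path in which the bonds change, the electronic energy at B3LYP-D3(BJ)/def2-SVP in the gas phase lies 11.9 kcal/mol above the complex of the two partners; C7-C2 measures 2.45 Å (bond order 0.21), C1-C8 measures 2.47 Å (0.20).

Where does the transition state lie? 26% of the stretch of the path in which the bonds change lies before the transition state.

How high is it? The calculation finds a barrier that comes to 11.9 kcal/mol above the complex of the two partners, in electronic energy at B3LYP-D3(BJ)/def2-SVP in the gas phase. Beside that stands a barrier that comes to 13.6 kcal/mol above the complex of the two partners, in electronic energy at ωB97M-V/def2-TZVP//B3LYP-D3(BJ)/def2-SVP in the gas phase.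

How far have the two forming bonds come at that point? Early or late is judged here by the bond orders: on average the two forming bonds have come 20% of their way at the transition state (early under 40%, late over 60%), which makes it early; the place on the way, in per cent of the stretch, is a second measure.

Do C7-C2 and C1-C8 change together, or one after the other? Along the path C1-C8 and C7-C2 change together. The path has a single stage.

Then return to C7-C2 and C1-C8 once more. 96% of the way along the stretch of the path in which the bonds change, the electronic energy at B3LYP-D3(BJ)/def2-SVP in the gas phase lies 70.7 kcal/mol below the complex of the two partners; C7-C2 measures 1.62 Å (bond order 1.02), C1-C8 measures 1.66 Å (0.95). The point at 96% of that stretch is not the path's end: its energy stands 17.8 kcal/mol above the minimum at the product end of the path. The calculation gives a -88.5 kcal/mol reaction energy between the minima at the two ends of the path, in electronic energy at B3LYP-D3(BJ)/def2-SVP in the gas phase.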